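In `C[C@H:2]([N:9]=[C:7]=O)[OH:6]>>C/[CH:2]=[N:9]\[C:7](=O)[OH:6]`, O6-C7 forms. C2-O6 breaks. Steps of two public data sets, computed anew, with the same pattern of forming, breaking and order-changing bonds between the same elements make up its class.

What is the reactant? It is a small open-chain isocyanate. C2 carries a methyl group, a hydrogen, the hydroxyl oxygen O6 and the nitrogen N9. These four different groups make C2 a stereocentre, and the drawing gives it a defined configuration. N9 is joined to C2 by a single bond and to C7 by a double bond. C7 has a second double bond, to an oxygen without a label, and bears no hydrogen.

Where does the hydroxyl group go? O6 leaves C2 and becomes attached to C7, with its hydrogen still on it. C2 and C7 share no bond in the reactant: N9 stands between them, and it stays bonded to both.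

What becomes of the bonds at N9? N9-C7 drops to a single bond. C2-N9 rises to a double bond. The methyl group, the hydrogen on C2 and the unlabelled oxygen on C7 keep their bonds as drawn.

What is new in the product? It is an imine whose nitrogen bears a carbamic acid group. C2 is no longer a stereocentre. As drawn, the methyl group and C7 stand on the same side of the new double bond.

What shape do the reacting atoms take at the saddle point? There, C2, O6, C7 and N9 form a ring of four atoms.

On geometries from B3LYP-D3(BJ)/def2-SVP throughout: electronic energies in the gas phase, with barriers from the minimum at the reactant end of the path.

48.7 kcal/mol at B3LYP/def2-SVP, 48.3 kcal/mol at B3LYP-D3(BJ)/def2-SVP: this step's barrier moves by -0.4 kcal/mol between the two.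

In its class, 72 steps computed alike, the same change comes to -0.7 kcal/mol in the median and to between -1.3 kcal/mol and -0.2 kcal/mol in eight of ten: this step lies inside that span.

For a next step of this class computed alike: add the class's median to the barrier at B3LYP/def2-SVP and allow for 0.6 kcal/mol: in eight of ten or more of these steps the sum lay that near the barrier at B3LYP-D3(BJ)/def2-SVP.

For this step the sum is 48.0 kcal/mol and the barrier at B3LYP-D3(BJ)/def2-SVP 48.3 kcal/mol: 0.3 kcal/mol apart, within the allowance; with nothing added the two barriers lie 0.4 kcal/mol apart; this step is itself among the 72 steps counted.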